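Bonds to make, read off `C[C:8]#[N+:2][S-:7].C/[N:5]=[CH:6]/CCC#N>>C[C:8]1=[N:2][S:7][N:5](C)[C@H:6]1CCC#N`: C8-C6 forms and S7-N5 forms. No bond is lost outright. C6-N5 drops to a single bond, and C8-N2 is drawn triple on the left and double on the right. The left-hand molecule carries a formal plus on N2 and a formal minus on S7; the product carries no formal charges. C8, N2 and S7 come from one molecule and N5 and C6 from the other, so a five-membered ring closes, running C8, N2, S7, N5, C6. C8 keeps its methyl group, N5 keeps its methyl group, and C6 keeps its hydrogen and its chain of two methylene groups ending in the cyano group.

The step drawn here, read from left to right, is a 1,3-dipolar cycloaddition of a nitrile sulfide to an imine. This way round is one of two ways in which these two partners could add; calculation alone does not settle which way such partners take in an experiment.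

Now for the energies. The saddle point and the minima on both sides were optimised at B3LYP-D3(BJ)/def2-SVP, and each of the other levels here is a single point on those geometries. How high is the barrier at each level? How far does each level sit from the geometry's own? What reaction energy does each level give? Unless something else is named, an energy here is an electronic energy at B3LYP-D3(BJ)/def2-SVP in the gas phase and a barrier is counted from the separated molecules.

Shifts go ahead of the barriers, in the order the names suggest: one functional with its two basis sets, then the other functional with its two. Opening with a new functional and a new basis set: in electronic energy in the gas phase, the change from B3LYP-D3(BJ)/def2-SVP to M06-2X/6-31G(d)//B3LYP-D3(BJ)/def2-SVP raises the barrier, counted from the separated molecules, by 5.3 kcal/mol. Same functional, other basis set: in electronic energy in the gas phase, the change from B3LYP-D3(BJ)/def2-SVP to M06-2X/def2-TZVP//B3LYP-D3(BJ)/def2-SVP raises the barrier, counted from the separated molecules, by 7.3 kcal/mol. Now the second functional, on the basis set of the geometry's own level: in electronic energy in the gas phase, the change from B3LYP-D3(BJ)/def2-SVP to PBE0-D3(BJ)/def2-SVP//B3LYP-D3(BJ)/def2-SVP moves the barrier, counted from the separated molecules, by 0.6 kcal/mol: the two values count as about the same. Same functional again, other basis set: in electronic energy in the gas phase, the change from B3LYP-D3(BJ)/def2-SVP to PBE0-D3(BJ)/def2-TZVP//B3LYP-D3(BJ)/def2-SVP raises the barrier, counted from the separated molecules, by 1.9 kcal/mol.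

With the shifts in hand, the barriers themselves, in the same order. Where the shifts start from is an 11.0 kcal/mol barrier at B3LYP-D3(BJ)/def2-SVP in the gas phase, in electronic energy, above the separated molecules. Next on the list comes a 16.3 kcal/mol barrier at M06-2X/6-31G(d)//B3LYP-D3(BJ)/def2-SVP in the gas phase, in electronic energy, above the separated molecules. The other basis set with that functional has an 18.3 kcal/mol barrier at M06-2X/def2-TZVP//B3LYP-D3(BJ)/def2-SVP in the gas phase, in electronic energy, above the separated molecules. The second functional then shows a 10.4 kcal/mol barrier at PBE0-D3(BJ)/def2-SVP//B3LYP-D3(BJ)/def2-SVP in the gas phase, in electronic energy, above the separated molecules, and with its other basis set a 12.9 kcal/mol barrier at PBE0-D3(BJ)/def2-TZVP//B3LYP-D3(BJ)/def2-SVP in the gas phase, in electronic energy, above the separated molecules.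

Remaining question: the energy between the two sides of the step, level by level, in the same order. The geometry's own level comes out with a reaction energy of -26.8 kcal/mol at B3LYP-D3(BJ)/def2-SVP in the gas phase, in electronic energy, between the separate, relaxed molecules of the two sides. The next two levels on the list have a reaction energy of -30.8 kcal/mol at M06-2X/6-31G(d)//B3LYP-D3(BJ)/def2-SVP in the gas phase, in electronic energy, between the separate, relaxed molecules of the two sides and a reaction energy of -30.0 kcal/mol at M06-2X/def2-TZVP//B3LYP-D3(BJ)/def2-SVP in the gas phase, in electronic energy, between the separate, relaxed molecules of the two sides. The two after them have a reaction energy of -34.9 kcal/mol at PBE0-D3(BJ)/def2-SVP//B3LYP-D3(BJ)/def2-SVP in the gas phase, in electronic energy, between the separate, relaxed molecules of the two sides and a reaction energy of -35.1 kcal/mol at PBE0-D3(BJ)/def2-TZVP//B3LYP-D3(BJ)/def2-SVP in the gas phase, in electronic energy, between the separate, relaxed molecules of the two sides.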